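The drawing to read is `[BH3-:1][NH3+:6].c1coc([C:9](C2CC2)=[O:5])n1>>[BH2:1][NH2:6].c1coc([C@H:9](C2CC2)[OH:5])n1`.

As drawn, from left to right, this step is a transfer of two hydrogens from an amine borane to a carbonyl group.

Which groups sit at the reacting atoms? In the amine borane, B1 and N6 are bonded to each other. B1 carries three hydrogens, H1 among them, and a formal negative charge; N6 carries three hydrogens, H6 among them, and a formal positive charge. In the ketone, C9 is the carbonyl carbon, double-bonded to O5. It carries two ring substituents: a cyclopropyl ring of three carbons and a five-membered oxazole ring, joined through the ring carbon that stands between that ring's oxygen and nitrogen.

Which bonds change? H6 passes from N6 to O5: H6-N6 breaks and H6-O5 forms. H1 passes from B1 to C9: B1-H1 breaks and H1-C9 forms. C9-O5 drops to a single bond.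

What are the products? One is a neutral boron-nitrogen compound, with two hydrogens on B1 and two on N6. The other is an alcohol, in which C9 has four different substituents and is drawn as a single stereoisomer.

Every barrier here is an electronic energy at B3LYP-D3(BJ)/def2-SVP; no structure was relaxed in a solvent model: each such model acts on the gas-phase geometries as they are; the zero of every barrier is the separated molecules.

From the gas phase to a conductor-like polarizable continuum model of toluene this step's barrier goes from 3.0 kcal/mol to 8.3 kcal/mol: the change of medium shifts the barrier by +5.3 kcal/mol.

In the class as counted, 62 steps, the shifts centre on a median of +5.3 kcal/mol, with eight of ten inside +4.6 kcal/mol to +5.9 kcal/mol; this step, itself counted, lies within that span.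

As for a further step of this class, add 5.3 kcal/mol to the value in the gas phase, and the result estimates that step's barrier in the conductor-like model of toluene, in most cases within 0.7 kcal/mol, the span's greatest distance from the median; such a margin leaves the continuum model's own error aside.

For the step at hand, 3.0 kcal/mol plus 5.3 kcal/mol gives 8.3 kcal/mol, the very value computed in the conductor-like model of toluene, to the tenth; had nothing been added, 5.3 kcal/mol would lie between the two.

How often such an estimate holds was counted on some computed cases of the class; for further cases it may hold less often.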